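Start with the groups around the reacting atoms. In `C/[CH:7]=[CH:2]/[CH:6]=[CH:4]/C` the chain C7, C2, C6, C4 carries one methyl group on each end, on C7 and on C4. In `c1cc(C[CH:8]=[O:1])co1` the aldehyde carbon C8 carries a hydrogen and a methylene group, and that methylene links it to a furan ring. The step as drawn is `C/[CH:7]=[CH:2]/[CH:6]=[CH:4]/C.c1cc(C[CH:8]=[O:1])co1>>C[C@@H:7]1[CH:2]=[CH:6][C@H:4](C)[O:1][C@@H:8]1Cc1ccoc1`. C7-C8 and C4-O1 are the new bonds. C2-C6 rises to a double bond, while C7-C2, C6-C4 and C8-O1 each drop to a single bond, and a ring of six atoms closes. The step drawn here, read from left to right, is a hetero-Diels-Alder reaction of a diene with a heterodienophile.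

The transition state on this path is endo, and its reacting atoms form a ring of six atoms. How high does it stand? Which number deserves the name of the barrier, and from where is it counted?

Here the level is ωB97M-V/def2-TZVP//B3LYP-D3(BJ)/def2-SVP in the gas phase, energies are told in electronic energy and a barrier is measured from the separated molecules, save where something else is named. On that footing the calculation finds a barrier that comes to 21.6 kcal/mol in electronic energy above the separated molecules at ωB97M-V/def2-TZVP//B3LYP-D3(BJ)/def2-SVP in the gas phase. Zero-point energy is the energy of vibration that a molecule keeps even in its lowest state. With that term the step has a barrier that comes to 24.0 kcal/mol in electronic energy with zero-point energy above the separated molecules at ωB97M-V/def2-TZVP//B3LYP-D3(BJ)/def2-SVP in the gas phase. Enthalpy brings a barrier that comes to 22.9 kcal/mol in enthalpy above the separated molecules at ωB97M-V/def2-TZVP//B3LYP-D3(BJ)/def2-SVP in the gas phase. Turning to free energy, the step shows a barrier that comes to 37.7 kcal/mol in free energy (harmonic, 1 atm) above the separated molecules at ωB97M-V/def2-TZVP//B3LYP-D3(BJ)/def2-SVP in the gas phase. The treatment of the low modes comes next, with a barrier that comes to 38.3 kcal/mol in free energy (low modes after Grimme, 1 atm) above the separated molecules at ωB97M-V/def2-TZVP//B3LYP-D3(BJ)/def2-SVP in the gas phase. Moving the standard state gives a barrier that comes to 35.8 kcal/mol in free energy (harmonic, 1 M) above the separated molecules at ωB97M-V/def2-TZVP//B3LYP-D3(BJ)/def2-SVP in the gas phase. Both changes at once give a barrier that comes to 36.4 kcal/mol in free energy (low modes after Grimme, 1 M) above the separated molecules at ωB97M-V/def2-TZVP//B3LYP-D3(BJ)/def2-SVP in the gas phase.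

So far every count began at the separated molecules. Where does the count stand if it starts from the complex at the reactant end of the path? That start gives a barrier that comes to 25.6 kcal/mol in electronic energy above the complex of the two partners at ωB97M-V/def2-TZVP//B3LYP-D3(BJ)/def2-SVP in the gas phase. On the free-energy side, the step has a barrier that comes to 30.6 kcal/mol in free energy (harmonic, 1 M) above the complex of the two partners at ωB97M-V/def2-TZVP//B3LYP-D3(BJ)/def2-SVP in the gas phase. Counted from the complex of the two partners the barrier in electronic energy at B3LYP-D3(BJ)/def2-SVP in the gas phase is 5.1 kcal/mol higher than counted from the separated molecules. The depth of the complex is no sharp number here: in a double-zeta basis close partners borrow each other's basis functions, and that lowers both the complex and the transition state by a few kcal/mol against the separated molecules.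

Where does the step lead? The step has a reaction energy of -14.0 kcal/mol in electronic energy between the minima at the two ends of the path at B3LYP-D3(BJ)/def2-SVP in the gas phase. The calculation also finds a reaction energy of -17.1 kcal/mol in electronic energy between the minima at the two ends of the path at ωB97M-V/def2-TZVP//B3LYP-D3(BJ)/def2-SVP in the gas phase.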